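`C[C:8](=O)[N:7](N)[C:4](C)=[O:9]`

What does it do to a four-atom acyl shift when the methyl group on C4 is exchanged for an amino group?

Begin with what the drawings say. The methyl member is `C[C:8](=O)[N:7](N)[C:4](C)=[O:9]>>C[C:8](=O)[O:9]/[C:4](C)=[N:7]/N`, and the amino member is `C[C:8](=O)[N:7](N)[C:4](N)=[O:9]>>C[C:8](=O)[O:9]/[C:4](N)=[N:7]/N`. In both, the acetyl carbon C8 leaves N7 and ends on O9. C8-O9 forms and N7-C8 breaks. N7-C4 rises to a double bond, and C4-O9 drops to a single bond. The reacting atoms N7, C8, O9 and C4 form a ring of four atoms at the saddle point. The varied group sits on C4. That atom takes part in the ring and keeps both of its ring neighbours; only the orders of its two bonds are redrawn.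

Three things have to be known. How high is each barrier? Where along the path does each saddle point lie, and how do the two ring bonds at C8 look there? Where does each step end in energy?

An energy needs a convention before it means anything: what follows is electronic energy at ωB97M-V/def2-TZVP on geometries from B3LYP-D3(BJ)/def2-SVP in the gas phase wherever nothing else is named, with each barrier counted from the minimum at the reactant end of the path. On the barriers, going from the methyl member to the amino member raises the barrier in electronic energy above the minimum at the reactant end of the path at ωB97M-V/def2-TZVP//B3LYP-D3(BJ)/def2-SVP in the gas phase by 4.1 kcal/mol, from 38.8 kcal/mol to 42.9 kcal/mol.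

Now the saddle points. A word on progress needs a definition: bond orders are Wiberg bond orders in the IAO basis, at B3LYP-D3(BJ)/def2-SVP. As for the place on the path, the transition state is central in both members. The bonds to ask about are those at the migrating carbon, C8-O9 and N7-C8. In the optimised structures, the two members are about the same in the C8-O9 distance, the N7-C8 distance, the mean share of their change in bond order that the two forming and breaking bonds have made and the synchronicity, all at the transition state.

That leaves the end of the step. The products are `C[C:8](=O)[O:9]/[C:4](C)=[N:7]/N` and `C[C:8](=O)[O:9]/[C:4](N)=[N:7]/N`, each with the acetyl group on O9. Computed for these end points, the reaction energy in electronic energy between the minima at the two ends of the path at ωB97M-V/def2-TZVP//B3LYP-D3(BJ)/def2-SVP in the gas phase for the amino member, 25.6 kcal/mol, is higher than that for the methyl member, 19.3 kcal/mol.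

How do the barriers look where the geometries themselves were found? The methyl member has a barrier of 40.1 kcal/mol in electronic energy above the minimum at the reactant end of the path at B3LYP-D3(BJ)/def2-SVP in the gas phase for the methyl member. The amino member has a barrier of 44.8 kcal/mol in electronic energy above the minimum at the reactant end of the path at B3LYP-D3(BJ)/def2-SVP in the gas phase for the amino member.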